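Two bonds have to be made between the partners of `[Cl:5][C:8][Cl:2].CC(C)(C)OC(C)(C)[C:1]#[CH:6]>>CC(C)(C)OC(C)(C)[C:1]1=[CH:6][C@@:8]1([Cl:5])[Cl:2]`, C8-C6 and C8-C1, and none is drawn as broken. As drawn, from left to right, this step is an addition of a singlet carbene to an alkyne (a cyclopropene forms). The first partner is dichlorocarbene. Its carbon, C8, is drawn with just two bonds, one to Cl5 and one to Cl2, and it carries no hydrogen and no formal charge. The second partner is a terminal alkyne that is also an ether. Its triple bond joins C1 and C6. C6 stands at the end of the chain and carries one hydrogen. C1 carries a quaternary carbon, which bears two methyl groups and the ether oxygen. That oxygen is joined on its other side to a tert-butyl group, and it stands two bonds away from C1. The two alkyne carbons therefore differ as drawn: C6 has a hydrogen as its substituent and C1 has a carbon. Both new bonds end at the same atom, C8, which is the one carbon of the first partner. C6-C1 goes from a triple bond to a double bond in the same step. The ether chain is drawn alike on both sides of the arrow. In the product, C1, C6 and C8 make up a three-membered ring, a cyclopropene, with its double bond between C1 and C6. C8 is now a saturated ring carbon that bears both chlorine atoms.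

Counted from the complex of the two partners: electronic energies, gas phase, geometries from B3LYP-D3(BJ)/def2-SVP throughout. The two molecules first bind to a complex that lies 4.7 kcal/mol below them at B3LYP-D3(BJ)/def2-SVP; the saddle point lies above that complex and 1.0 kcal/mol below the separated molecules: hence the barriers here count from the complex. Keep basis-set superposition in mind: with a double-zeta basis, partners that sit close use each other's basis functions, so the complex and the saddle point both come out a few kcal/mol too low relative to the separated molecules. Between B3LYP-D3(BJ)/def2-SVP and B3LYP-D3(BJ)/def2-TZVP this step's barrier moves by +0.5 kcal/mol: from 3.7 kcal/mol to 4.2 kcal/mol. Over 111 steps of the class, computed alike, that change has a median of +0.6 kcal/mol; its middle eight tenths run from 0.0 kcal/mol to +1.1 kcal/mol: this step lies inside that span. A next step of this class computed alike: its barrier at B3LYP-D3(BJ)/def2-SVP plus the class's median, give or take 0.6 kcal/mol, is what to expect at B3LYP-D3(BJ)/def2-TZVP: it held in eight of ten or more of these steps. For this step too the sum came within the allowance: 4.3 kcal/mol, 0.1 kcal/mol from its barrier at B3LYP-D3(BJ)/def2-TZVP; without the median added the miss is 0.5 kcal/mol; this step is one of the 111 steps counted.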